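A: When the same saddle point of this step is taken to other levels of theory, how far does its barrier differ from level to level?

B: Let us take it slowly, and start from the drawing: `CC/[C:3](=[N:1]\COC(C)=O)[N:8](C)[C:4](C)=O>>CC/[C:3]([N:1](COC(C)=O)[C:4](C)=O)=[N:8]\C`. On the left, C3 carries an ethyl group and stands between two nitrogens. N1 is double-bonded to C3 and bears a methylene group, which carries an acetate ester through its oxygen. N8 bears a methyl group and also an acetyl group, and C4 is the carbonyl carbon of that acetyl group. On the right, the acetyl group stands on N1. N1 still has its methylene group, N8 still has its methyl group, and C3 still has its ethyl group.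

Reading across the arrow, C4-N1 forms and C4-N8 breaks. N8-C3 rises to a double bond, and C3-N1 drops to a single bond. The step drawn here, read from left to right, is a 1,3-shift of an acyl group between the two nitrogens of an amidine.

The saddle point and the minima on both sides were optimised at B3LYP-D3(BJ)/def2-SVP, and this one set of structures serves throughout. Each other level is a single point on those same geometries. That leaves two open questions. What does going to each other level do to the barrier? And how high is the barrier at each level?

The level is B3LYP-D3(BJ)/def2-SVP in the gas phase, the energies are given in electronic energy and a barrier is counted from the reactant at its lowest located minimum, unless something else is named.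

Take the shifts one level at a time, beginning on the same basis set. Here, with B3LYP-D3(BJ)/def2-SVP as the reference, B3LYP/def2-SVP//B3LYP-D3(BJ)/def2-SVP moves the barrier, counted from the reactant at its lowest located minimum, by no more than 0.8 kcal/mol, in electronic energy in the gas phase: the two values count as about the same. Now change the basis set: with B3LYP-D3(BJ)/def2-SVP as the reference, B3LYP-D3(BJ)/def2-TZVP//B3LYP-D3(BJ)/def2-SVP moves the barrier, counted from the reactant at its lowest located minimum, by no more than 0.9 kcal/mol, in electronic energy in the gas phase: the two values count as about the same. Back on the original basis set, with B3LYP-D3(BJ)/def2-SVP as the reference, PBE0-D3(BJ)/def2-SVP//B3LYP-D3(BJ)/def2-SVP gives a barrier, counted from the reactant at its lowest located minimum, that is 2.2 kcal/mol lower, in electronic energy in the gas phase. For the last of these shifts, with B3LYP-D3(BJ)/def2-SVP as the reference, ωB97X-D/def2-TZVP//B3LYP-D3(BJ)/def2-SVP moves the barrier, counted from the reactant at its lowest located minimum, by no more than 0.7 kcal/mol, in electronic energy in the gas phase: the two values count as about the same.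

Now for the barriers themselves, in the same order of levels, with the geometry's own level at the head of the list. Keeping the structures of the saddle point and of the minima on both sides as B3LYP-D3(BJ)/def2-SVP gave them, the barrier in electronic energy above the reactant at its lowest located minimum in the gas phase is 27.6 kcal/mol at B3LYP-D3(BJ)/def2-SVP, 26.8 kcal/mol at B3LYP/def2-SVP, 28.5 kcal/mol at B3LYP-D3(BJ)/def2-TZVP, 25.4 kcal/mol at PBE0-D3(BJ)/def2-SVP, 26.5 kcal/mol at PBE0-D3(BJ)/def2-TZVP and 28.3 kcal/mol at ωB97X-D/def2-TZVP.

What separates the two ends of the step? Now the reaction energies, level by level. The list opens with a 0.2 kcal/mol reaction energy in electronic energy between the reactant and the product, each at its lowest located minimum at B3LYP-D3(BJ)/def2-SVP in the gas phase, and beside it stands a 0.2 kcal/mol reaction energy in electronic energy between the reactant and the product, each at its lowest located minimum at B3LYP/def2-SVP//B3LYP-D3(BJ)/def2-SVP in the gas phase. Next come a 0.7 kcal/mol reaction energy in electronic energy between the reactant and the product, each at its lowest located minimum at B3LYP-D3(BJ)/def2-TZVP//B3LYP-D3(BJ)/def2-SVP in the gas phase and a 0.4 kcal/mol reaction energy in electronic energy between the reactant and the product, each at its lowest located minimum at PBE0-D3(BJ)/def2-SVP//B3LYP-D3(BJ)/def2-SVP in the gas phase. The list closes with a 0.9 kcal/mol reaction energy in electronic energy between the reactant and the product, each at its lowest located minimum at PBE0-D3(BJ)/def2-TZVP//B3LYP-D3(BJ)/def2-SVP in the gas phase and a 0.7 kcal/mol reaction energy in electronic energy between the reactant and the product, each at its lowest located minimum at ωB97X-D/def2-TZVP//B3LYP-D3(BJ)/def2-SVP in the gas phase.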